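Start with what is drawn. In `CC(=O)[N-:9][N+:6](C)=[CH2:1]` the methylene carbon C1 is doubly bonded to the cationic N6, which carries a methyl group, and N6 is bonded to the anionic N9, which carries an acetyl group. In `CS[C:3]#[C:5]C` the triple bond joins C3, which bears a methylthio group, and C5, which bears a methyl group. C1-C3 forms and N9-C5 forms, which gives `CS[C:3]1=[C:5](C)[N:9](C(C)=O)[N:6](C)[CH2:1]1`. The product holds a ring of five atoms.

How high should the climb be? The forecaster reasoned that the acetyl group spreads out the negative charge on N9 and leaves the dipole sluggish. It thought that sulfur polarises the alkyne so that the nucleophilic nitrogen meets the nucleophilic alkyne carbon, and it expected this pairing to cost something. The barrier was therefore expected to lie somewhat above the middle of the range for such cycloadditions.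

How much energy should be set free? The forecaster argued that two pi bonds are traded for two sigma bonds while a conjugated double bond stays in the ring. It expected the loss of charge separation to add to the driving force.

A convention comes before any value: barriers are counted from the separated molecules; unless something else is named they are given in electronic energy, in the gas phase, at ωB97M-V/def2-TZVP//B3LYP-D3(BJ)/def2-SVP. For this saddle point the calculation gives a 9.9 kcal/mol barrier in electronic energy above the separated molecules at ωB97M-V/def2-TZVP//B3LYP-D3(BJ)/def2-SVP in the gas phase. On the barrier, the blind forecast of 19.0 kcal/mol for the barrier in electronic energy above the separated molecules at ωB97M-V/def2-TZVP//B3LYP-D3(BJ)/def2-SVP in the gas phase was 9.1 kcal/mol too high. Across the whole step there is a reaction energy of -63.0 kcal/mol in electronic energy between the separate, relaxed molecules of the two sides at ωB97M-V/def2-TZVP//B3LYP-D3(BJ)/def2-SVP in the gas phase. The blind forecast of -45.0 kcal/mol for the reaction energy in electronic energy between the separate, relaxed molecules of the two sides at ωB97M-V/def2-TZVP//B3LYP-D3(BJ)/def2-SVP in the gas phase was 18.0 kcal/mol too high.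

What does the kind of energy do to this value? With the vibrations at rest included, the same saddle point has an 11.1 kcal/mol barrier in electronic energy with zero-point energy above the separated molecules at ωB97M-V/def2-TZVP//B3LYP-D3(BJ)/def2-SVP in the gas phase. The enthalpy of activation is the difference in enthalpy between the saddle point and the starting point of the count. Here it comes out as a 10.6 kcal/mol barrier in enthalpy above the separated molecules at ωB97M-V/def2-TZVP//B3LYP-D3(BJ)/def2-SVP in the gas phase. The free energy is next, and the computed value is a 25.0 kcal/mol barrier in free energy (low modes after Grimme, 1 atm) above the separated molecules at ωB97M-V/def2-TZVP//B3LYP-D3(BJ)/def2-SVP in the gas phase. Changing the standard state leaves a 23.1 kcal/mol barrier in free energy (low modes after Grimme, 1 M) above the separated molecules at ωB97M-V/def2-TZVP//B3LYP-D3(BJ)/def2-SVP in the gas phase.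

From where is the count taken? The two molecules can form a complex on the way in, and that complex is a second starting point. Seen from it, the saddle point stands as a 17.2 kcal/mol barrier in electronic energy above the complex of the two partners at ωB97M-V/def2-TZVP//B3LYP-D3(BJ)/def2-SVP in the gas phase.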